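The 3-furyl member: `c1cc([C@@H:1]2[CH:4]=[CH:3][CH2:8][N:2]=[N:7]2)co1>>c1cc(/[CH:1]=[CH:4]\[CH:3]=[CH2:8])co1.[N:7]#[N:2]`. The cyclobutyl member: `C1CC([C@H:1]2[CH:4]=[CH:3][CH2:8][N:2]=[N:7]2)C1>>C1CC(/[CH:1]=[CH:4]\[CH:3]=[CH2:8])C1.[N:7]#[N:2]`. The pair shown is made of two reactions of a single class: each time, from left to right as drawn, a retro-Diels-Alder loss of dinitrogen from a 3,6-dihydropyridazine to a diene.

A single group separates the two structures: the substituent on C1. It is a 3-furyl group in the 3-furyl member, a five-membered ring holding one oxygen, and a cyclobutyl group in the cyclobutyl member, a ring of four carbons. On the left-hand side of each reaction stands one molecule, a six-membered ring of C1, C4, C3, C8, N2 and N7, with double bonds at C4-C3 and N2-N7. On the right-hand side stand two molecules: an open chain of C1, C4, C3 and C8 carrying the group, and dinitrogen, made of N2 and N7. The same bonds change in both members. C1-N7 and C8-N2 break, and the ring is open. C1-C4 rises to a double bond, and C3-C8 rises to a double bond. C4-C3 drops to a single bond. N2-N7 is double on the left and triple on the right. The changed group is bonded directly to C1 on both sides, an atom whose bonds change: in the ring C1 is the carbon attached to N7, and in the chain it is the end of the diene opposite C8.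

A reaction energy is, for both members, the difference between the separate, relaxed molecules of the two sides, left-hand side subtracted from right-hand side; structures are not part of the comparison: reactants and products are the gas-phase ones in both media; only the medium changes; the reaction energies stay electronic and at B3LYP-D3(BJ)/def2-SVP; a difference of 1.0 kcal/mol or less is too close to call; above that, the lower reaction energy is the more negative or less positive one. The 3-furyl member has a reaction energy of -36.5 kcal/mol in the gas phase, the cyclobutyl member one of -32.3 kcal/mol: the 3-furyl member is lower in reaction energy by 4.2 kcal/mol. Taken in a conductor-like polarizable continuum model of toluene, the reaction energy is -35.1 kcal/mol in the 3-furyl member's case and -30.6 kcal/mol in the cyclobutyl member's; the 3-furyl member's reaction energy is the lower of the two, by 4.5 kcal/mol. Subtracting the 3-furyl member's reaction energy from the cyclobutyl member's gives the energy of a formal exchange: the cyclobutyl member's reaction forwards, the 3-furyl member's backwards. The 3-furyl member's reaction energy shifts by +1.4 kcal/mol between the gas phase and the conductor-like model of toluene; the cyclobutyl member's shifts by +1.7 kcal/mol; that takes the difference from +4.2 kcal/mol to +4.5 kcal/mol: a change of 0.3 kcal/mol. The count for this class covers 315 pairs built from 253 reactions: a pair's difference changes by a median of 0.2 kcal/mol, against 1.7 kcal/mol for a reaction energy alone, both as sizes; in eight pairs out of ten the change is 0.4 kcal/mol or less; a lower member can be named in the gas phase in 240 pairs: in the conductor-like model of toluene the same member is lower in 233, the other in none, and the call is too close in 7; the pairs counted for the class include this pair. For one more pair from the class, carry the difference in the gas phase over unchanged; eight times out of ten the difference in the conductor-like model of toluene lies within 0.4 kcal/mol of that; in 233 of the 240 ranked pairs the lower member stays the same; for a single reaction energy the median shift is 1.7 kcal/mol: at least twice a difference's 0.2 kcal/mol; what is measured is the change of medium, not the error of the continuum model. Held against that rule, this pair's difference changes by 0.3 kcal/mol, within the rule's 0.4 kcal/mol; in the gas phase as in the conductor-like model of toluene, the lower reaction energy belongs to the 3-furyl member.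

How often such an estimate holds was counted on some computed cases of the class; for further cases it may hold less often.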